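Here is what the forecaster saw, and you should start from the same place: `COC/[C:2](C)=[S+:8]/[O-:3].CC(=O)[C:7]#[CH:6]>>COC[C@:2]1(C)[S:8][O:3][CH:6]=[C:7]1C(C)=O`. The forecaster thought that the acetyl group on C7 would polarize the triple bond and make C6 the electrophilic end.

Before we go on, read the drawing with me. As drawn, from left to right, this step is a 1,3-dipolar cycloaddition of a sulfine (a thiocarbonyl oxide) to an alkyne. Partner A is `COC/[C:2](C)=[S+:8]/[O-:3]`, which bears C2, O3 and S8, and partner B is `[CH:6]#[C:7]C(C)=O`, which bears C6 and C7. C2 carries a methyl group and a methoxymethyl group. S8 stands between C2 and O3, and O3 bears the formal negative charge. C6 and C7 share the triple bond, and the acetyl group stands on C7. Two bonds form, C2-C7 and O3-C6. C2-S8 drops to a single bond, and C7-C6 comes out as a double bond. The ring of the product holds five atoms: C2, S8, O3, C6 and C7.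

Back to the forecaster's line of thought. The forecaster reasoned that the negative oxygen O3 would be the more nucleophilic terminus. The forecaster expected O3-C6 to develop first and to be the shorter forming bond at the transition state. What of C2-C7? The forecaster expected it to lag and stay long, because C2 would become quaternary and C7 would carry the acetyl group.

How far along should the transition state lie? The forecaster argued that the step should release much energy as two pi bonds give way to two sigma bonds, so the transition state should not lie late. The forecaster judged central the fairest word for a structure with its two forming bonds at different stages.

And the barrier? The forecaster reasoned that a reactive sulfine and an activated alkyne should help. The forecaster also reasoned that lost conjugation of the acetyl group and the two groups at C2 should cost something, but was mistaken about the acetyl group, which stays conjugated with the C7-C6 double bond in the drawn product. The forecaster concluded with a single figure, counted from the complex of the two partners.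

Now open the calculation, and begin with geometry. What kind of point are you looking at? The saddle point has a single imaginary frequency of 429i cm-1. Take the new carbon-carbon contact. The optimised structure has C2-C7 measuring 2.69 Å at the transition state. The forecast of 2.40 Å for C2-C7 was 0.29 Å too short. For comparison, the path ends with C2-C7 measuring 1.53 Å at the product end of the path.

Now turn to the carbon-oxygen contact. In the calculation you find O3-C6 measuring 1.74 Å at the transition state. The forecast of 2.05 Å for O3-C6 was 0.31 Å too long. Here the path ends with O3-C6 measuring 1.33 Å at the product end of the path.

Lengths are one measure, and electron counts between atoms are another. The bond orders are of Wiberg's kind, in the IAO basis and the charges are IAO charges, at B3LYP-D3(BJ)/def2-SVP. For the two new contacts, the saddle point has C2-C7 with a bond order of 0.16 at the transition state and O3-C6 with a bond order of 0.54. Inside the partners you read C2-S8 with a bond order of 1.41, C7-C6 with a bond order of 2.29 and S8-O3 with a bond order of 1.04.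

What do those values come to as progress along the path? C2-C7 stands at 16% of its change in bond order, and O3-C6 stands at 46% of its change in bond order. The two forming bonds have made 31% of their change in bond order on average, with a synchronicity of 0.52 at the transition state. The blind forecast that the transition state would be central does not hold: the transition state is early.

What is moving as the system crosses the saddle? C2-C7 makes up 13% of the stretching of the two forming bonds in the imaginary mode, and O3-C6 makes up 87% of the stretching of the two forming bonds in the imaginary mode.

And the electrons? Between the partners, partner A has given up 0.21 e of charge at the transition state, and partner B has taken up 0.21 e of charge at the transition state. At C7 you read C7 with a charge of -0.10 e at the reactant end of the path and then C7 with a charge of -0.17 e at the transition state. At C6 you read C6 with a charge of -0.14 e at the reactant end of the path and then C6 with a charge of -0.07 e at the transition state.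

Now the energies. What follows is electronic energy at ωB97M-V/def2-TZVP on geometries from B3LYP-D3(BJ)/def2-SVP in the gas phase wherever nothing else is named, with each barrier counted from the complex of the two partners. What must be paid to bring the partners into this shape? The bill opens with an electronic distortion energy of partner A of 12.5 kcal/mol at B3LYP-D3(BJ)/def2-SVP in the gas phase, and beside it stands an electronic distortion energy of partner B of 11.1 kcal/mol at B3LYP-D3(BJ)/def2-SVP in the gas phase. Against these stands an electronic interaction energy of -20.1 kcal/mol between the two distorted partners at the transition state at B3LYP-D3(BJ)/def2-SVP in the gas phase.

Where does the path end? Over the whole step the calculation reaches a reaction energy in electronic energy between the minima at the two ends of the path at ωB97M-V/def2-TZVP//B3LYP-D3(BJ)/def2-SVP in the gas phase that comes to -50.0 kcal/mol.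

That leaves the height of the climb itself. On the geometries optimised at B3LYP-D3(BJ)/def2-SVP, the saddle point's and those of the minima on both sides, the barrier in electronic energy above the complex of the two partners in the gas phase comes to 15.0 kcal/mol at B3LYP-D3(BJ)/def2-SVP, 16.3 kcal/mol at B3LYP/6-31G(d), 14.7 kcal/mol at B3LYP-D3(BJ)/6-31G(d), 13.1 kcal/mol at PBE0-D3(BJ)/def2-SVP and 23.7 kcal/mol at ωB97M-V/def2-TZVP. The blind forecast of 17.0 kcal/mol for the barrier in electronic energy above the complex of the two partners at ωB97M-V/def2-TZVP//B3LYP-D3(BJ)/def2-SVP in the gas phase was 6.7 kcal/mol too low.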